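In `COC(=O)[N:8]=[N+:3]=[N-:9].O=C(C(F)(F)F)[C:6]1=[CH:7]CCC1>>COC(=O)[N:8]1[N:3]=[N:9][C@H:7]2CCC[C@@:6]12C(=O)C(F)(F)F`, a methoxycarbonyl group sits on N8 of the azide, and a trifluoroacetyl group sits on C6 of the alkene, whose neighbour C7 bears one hydrogen. The azide chain runs from N8 through N3 to N9. The step drawn here, read from left to right, is a 1,3-dipolar cycloaddition of an azide to an alkene. Two bonds form, N8-C6 and N9-C7, and a ring of five atoms closes. C6-C7 drops to a single bond, and N8-N3 drops to a single bond. At the transition state the reacting atoms form a ring of five atoms in the s-trans form: the oxygen of the non-reacting carbonyl group on C6 lies on the side of its bond to C6 away from the double bond C6-C7.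

The forecaster reasoned that the trifluoroacetyl group would make the alkene electron-poor. It reasoned that the group on N8 would leave the azide electron-poor as well, and that such a pairing would raise the barrier. The forecaster expected some help from the attack of N9 on C7, and it expected some cost from the substitution at C6. The forecaster reasoned that two pi bonds would become two sigma bonds, so that the step should be exothermic. It expected the lost conjugation between azide and ester group to trim that gain, and it expected the same of the quaternary carbon C6.

The level is ωB97M-V/def2-TZVP//B3LYP-D3(BJ)/def2-SVP in the gas phase, the energies are given in electronic energy and a barrier is counted from the separated molecules, unless something else is named. The calculation finds a barrier of 18.9 kcal/mol in electronic energy above the separated molecules at ωB97M-V/def2-TZVP//B3LYP-D3(BJ)/def2-SVP in the gas phase. The blind forecast of 22.0 kcal/mol for the barrier in electronic energy above the separated molecules at ωB97M-V/def2-TZVP//B3LYP-D3(BJ)/def2-SVP in the gas phase came out 3.1 kcal/mol too high.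

The first correction leads to a barrier of 19.7 kcal/mol in electronic energy with zero-point energy above the separated molecules at ωB97M-V/def2-TZVP//B3LYP-D3(BJ)/def2-SVP in the gas phase. Next comes a barrier of 19.3 kcal/mol in enthalpy above the separated molecules at ωB97M-V/def2-TZVP//B3LYP-D3(BJ)/def2-SVP in the gas phase. The free energy of activation is the free-energy difference between the saddle point and the separated reactants, the quantity that enters the rate of a step. The harmonic treatment gives a barrier of 33.1 kcal/mol in free energy (harmonic, 1 atm) above the separated molecules at ωB97M-V/def2-TZVP//B3LYP-D3(BJ)/def2-SVP in the gas phase. At B3LYP-D3(BJ)/def2-SVP in the gas phase, free energy (harmonic, 1 atm) in place of electronic energy raises the barrier, counted from the separated molecules, by 14.2 kcal/mol. The treatment of the low modes after Grimme gives a barrier of 34.2 kcal/mol in free energy (low modes after Grimme, 1 atm) above the separated molecules at ωB97M-V/def2-TZVP//B3LYP-D3(BJ)/def2-SVP in the gas phase. At the other standard state the two treatments give a barrier of 31.2 kcal/mol in free energy (harmonic, 1 M) above the separated molecules at ωB97M-V/def2-TZVP//B3LYP-D3(BJ)/def2-SVP in the gas phase and a barrier of 32.3 kcal/mol in free energy (low modes after Grimme, 1 M) above the separated molecules at ωB97M-V/def2-TZVP//B3LYP-D3(BJ)/def2-SVP in the gas phase.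

Level after level on the same structures (the saddle point and the minima on both sides, from B3LYP-D3(BJ)/def2-SVP), the barrier in electronic energy above the separated molecules in the gas phase reads 11.0 kcal/mol at B3LYP-D3(BJ)/def2-SVP, 18.0 kcal/mol at B3LYP-D3(BJ)/def2-TZVP, 14.9 kcal/mol at M06-2X/6-31G(d), 22.2 kcal/mol at M06-2X/def2-TZVP and 18.9 kcal/mol at ωB97M-V/def2-TZVP. Going from B3LYP-D3(BJ)/def2-SVP to B3LYP-D3(BJ)/def2-TZVP//B3LYP-D3(BJ)/def2-SVP, in electronic energy in the gas phase, raises the barrier, counted from the separated molecules, by 7.0 kcal/mol. Likewise, going from B3LYP-D3(BJ)/def2-SVP to M06-2X/6-31G(d)//B3LYP-D3(BJ)/def2-SVP, in electronic energy in the gas phase, raises the barrier, counted from the separated molecules, by 3.9 kcal/mol, and going from B3LYP-D3(BJ)/def2-SVP to M06-2X/def2-TZVP//B3LYP-D3(BJ)/def2-SVP, in electronic energy in the gas phase, raises the barrier, counted from the separated molecules, by 11.2 kcal/mol. Solvent comes last: at B3LYP-D3(BJ)/def2-SVP, in electronic energy, a conductor-like polarizable continuum model of toluene in place of the gas phase raises the barrier, counted from the separated molecules, by 1.1 kcal/mol, and at B3LYP-D3(BJ)/def2-SVP, in electronic energy, the SMD (solvation model based on density) continuum model of toluene in place of the gas phase moves the barrier, counted from the separated molecules, by 0.3 kcal/mol: the two values count as about the same. In the same manner, at B3LYP-D3(BJ)/def2-SVP, in electronic energy, a conductor-like polarizable continuum model of acetonitrile in place of the gas phase raises the barrier, counted from the separated molecules, by 1.9 kcal/mol, and at B3LYP-D3(BJ)/def2-SVP, in electronic energy, the SMD (solvation model based on density) continuum model of acetonitrile in place of the gas phase moves the barrier, counted from the separated molecules, by 0.2 kcal/mol: the two values count as about the same.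

The step ends at a reaction energy of -29.2 kcal/mol in electronic energy between the separate, relaxed molecules of the two sides at ωB97M-V/def2-TZVP//B3LYP-D3(BJ)/def2-SVP in the gas phase. The blind forecast of -31.0 kcal/mol for the reaction energy in electronic energy between the separate, relaxed molecules of the two sides at ωB97M-V/def2-TZVP//B3LYP-D3(BJ)/def2-SVP in the gas phase came out 1.8 kcal/mol too low, which counts as a hit. The path spans a reaction energy of -22.6 kcal/mol in electronic energy between the minima at the two ends of the path at ωB97M-V/def2-TZVP//B3LYP-D3(BJ)/def2-SVP in the gas phase. It also spans a reaction energy of -18.3 kcal/mol in electronic energy between the minima at the two ends of the path at B3LYP-D3(BJ)/def2-SVP in the gas phase.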